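In `N[CH:9]=O.C=[CH:4][N:2](N)N>>C=[CH2:4].N[C:9](=O)[N:2](N)N`, the bonds to be made are C4-H9 and N2-C9, and the bonds to be broken are C9-H9 and N2-C4. Sorted by what happens to the bonds, this step stands with steps that start from two molecules, from a public data set, recomputed alike, in which likewise a carbon-hydrogen bond forms, a carbon-nitrogen bond forms, a carbon-hydrogen bond breaks and a carbon-nitrogen bond breaks. Of a structure only the changing bonds, and which of them have an atom in common, decide on membership; 9 non-hydrogen atoms is the largest member's size. One reactant, `N[CH:9]=O`, is formamide. Its C9 is a carbonyl carbon that carries a doubly bonded oxygen, an amino group and the hydrogen H9. The other reactant, `C=[CH:4][N:2](N)N`, has a chain of three singly bonded nitrogen atoms with N2 at its centre: N2 carries two amino groups, and its third bond goes to C4. C4 is the inner carbon of a vinyl group, with one hydrogen of its own and a double bond to a methylene end. Neither molecule holds a ring or a formal charge. The reacting atoms C4, H9, C9 and N2 make up a ring of four atoms at the saddle point, where each carbon is linked to H9 and to N2. In the product `C=[CH2:4]`, which is ethene, C4 now bears the former H9 in the place of N2. In the product `N[C:9](=O)[N:2](N)N`, C9 now bears N2 in the place of H9, and the carbonyl carbon stands between two nitrogen atoms, as in a urea. Geometries from B3LYP-D3(BJ)/def2-SVP; on them electronic energies in the gas phase, barriers from the separated molecules. Between M06-2X/def2-TZVP and ωB97M-V/def2-TZVP this step's barrier moves by +1.0 kcal/mol: from 70.2 kcal/mol to 71.2 kcal/mol. The 60 steps of its class computed alike show +1.0 kcal/mol in the median for that change, eight of ten between -0.5 kcal/mol and +1.5 kcal/mol: this step lies inside that span. A median move of +1.0 kcal/mol is less than the scatter around it: the allowance counts for more than the median; take the barrier at M06-2X/def2-TZVP of a next step computed alike and add the median of its class; the barrier at ωB97M-V/def2-TZVP should lie within 1.5 kcal/mol of that: it held in eight of ten or more of these steps. This step's own barriers, 70.2 kcal/mol at M06-2X/def2-TZVP and 71.2 kcal/mol at ωB97M-V/def2-TZVP, differ by 1.0 kcal/mol; the class's median added gives a sum of 71.2 kcal/mol, 0.0 kcal/mol away: within the allowance. This step is itself among the 60 steps counted.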